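`COC[N:8]=[N+:4]=[N-:5].COC(=O)OC[C:7]#[CH:9]>>COC[n:8]1[n:4][n:5][c:7](COC(=O)OC)[cH:9]1`

`C[N:8]=[N+:4]=[N-:5].COC(=O)OC[C:7]#[CH:9]>>COC(=O)OC[c:7]1[n:5][n:4][n:8](C)[cH:9]1`

Taken from left to right as drawn, the one reaction is a 1,3-dipolar cycloaddition of an azide to an alkyne and so is the other.

The single change between the two structures is the group on N8: the methoxymethyl member carries there a methylene carbon joined to a methoxy oxygen, the methyl member a methyl group. On the left-hand side of each reaction stand two molecules: an organic azide with the chain N8, N4, N5, and a terminal alkyne with the triple bond C7-C9, which has a hydrogen on C9 and, on C7, a methylene carbon bonded to an oxygen of a methyl carbonate. On the right-hand side of each stands one molecule, a triazole whose ring of five atoms runs N8, N4, N5, C7, C9. The right-hand side has two bonds that the left-hand side lacks, N8-C9 and N5-C7, and no drawn connection between atoms is gone. C7-C9, drawn triple on the left-hand side, is a ring bond on the right-hand side. The changed group sits directly on N8, an atom whose bonds change: at the end of the azide chain on the left-hand side, and on the ring nitrogen bonded to C9 on the right-hand side. In the methoxymethyl member, the group's oxygen stands one carbon away from N8.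

A reaction energy is, for both members, the difference between the separate, relaxed molecules of the two sides, left-hand side subtracted from right-hand side; gas phase and electronic energy are common to the four reaction energies; at neither level is a structure relaxed again: reactants and products stand as optimised at B3LYP-D3(BJ)/def2-SVP; lower means more negative or less positive, and a lower member is named only where the two differ by more than 1.0 kcal/mol.

At M06-2X/def2-TZVP the methoxymethyl member shows a reaction energy of -75.1 kcal/mol, the methyl member one of -76.4 kcal/mol: a difference of 1.3 kcal/mol, and the methyl member lies lower.

The reaction energies at ωB97M-V/def2-TZVP are -78.5 kcal/mol (the methoxymethyl member) and -79.5 kcal/mol (the methyl member), 1.0 kcal/mol from each other: no lower member is named.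

The methyl member's reaction energy less the methoxymethyl member's equals the energy of an exchange on paper, in which the methyl member's reaction runs forwards and the methoxymethyl member's backwards.

The step from M06-2X/def2-TZVP to ωB97M-V/def2-TZVP changes the reaction energy of the methoxymethyl member by -3.4 kcal/mol and that of the methyl member by -3.1 kcal/mol; the difference was -1.3 kcal/mol and becomes -1.0 kcal/mol: a change of 0.3 kcal/mol.

For this class the count runs over 420 pairs, which draw on 327 reactions: signs aside, the median is 3.4 kcal/mol for a reaction energy's shift and 0.2 kcal/mol for a difference's change, and 0.4 kcal/mol bounds the change in eight pairs out of ten; a lower member is named at M06-2X/def2-TZVP in 291 pairs; at ωB97M-V/def2-TZVP that member stays lower in 268, gives way in none, and the call is too close in 23; that count includes this pair.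

For one more pair from the class, the difference at ωB97M-V/def2-TZVP can be put equal to the one at M06-2X/def2-TZVP, a rule that is off by 0.4 kcal/mol or less eight times out of ten; of the 291 ranked pairs the ranking survives in 268; for a single reaction energy the median shift is 3.4 kcal/mol, two times the difference's 0.2 kcal/mol or more; what is measured is the change of level, not the error of either level.

This pair's own difference changes by 0.3 kcal/mol between the two settings, within the rule's 0.4 kcal/mol; at M06-2X/def2-TZVP the lower reaction energy belongs to the methyl member; at ωB97M-V/def2-TZVP the call is too close.

How often such an estimate holds was counted on some computed cases of the class; for further cases it may hold less often.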